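`C[n:3]1[n:4][n:5][c:1](CCc2ccccc2)[n:9]1`

C1-N5 breaks and N3-N4 breaks: those are the two bonds that have to go, and no new bond forms between atoms that were apart. C1-N9 ends as the triple bond drawn in the open-chain product, and N4-N5 ends as the triple bond of dinitrogen. Whole reaction with labels, for my own reference: `C[n:3]1[n:4][n:5][c:1](CCc2ccccc2)[n:9]1>>C[N-:3][N+:9]#[C:1]CCc1ccccc1.[N:4]#[N:5]`.

Now the starting material. The reactant, `Cn1nnc(CCc2ccccc2)n1`, is a five-membered ring with four nitrogens and one carbon. Labelled, it is `C[n:3]1[n:4][n:5][c:1](CCc2ccccc2)[n:9]1`. Going round the ring as drawn: N3, N4, N5, C1, N9, and back to N3. Worth keeping straight: the one ring carbon, C1, has N5 on one side and N9 on the other, while N3 has N4 and N9 as its ring neighbours.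

Two substituents to track. A methyl group sits on N3. On C1 sits a chain of two methylene groups ending in a phenyl ring, and the methylene group bonded to C1 is the one right next to a reacting atom. N4, N5 and N9 carry no substituent. The reactant has no formal charges as drawn.

The ring opens at two places and gives two products. N4 and N5 leave as dinitrogen, `N#N`, with neither substituent on it. Everything else stays in `C[N-:3][N+:9]#[C:1]CCc1ccccc1`, an open chain with N9 in the middle of the three-atom unit N3, N9, C1. The methyl group stays on N3 and the phenyl-ending chain stays on C1, which puts them at opposite ends of that unit. As drawn, N3 bears a formal negative charge and N9 a formal positive charge.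

As drawn, this reaction is a loss of dinitrogen from a 2,5-disubstituted tetrazole to a nitrile imine; a card of that class is counted over 39 such reactions that we have computed ourselves, each with a path that joins its two ends; all of them have an acceptor group, an alkyl group or a substituted alkyl group as their varied group. The level is ωB97M-V/def2-TZVP//B3LYP-D3(BJ)/def2-SVP in the gas phase, the energies are electronic, and a barrier counts from the minimum at the reactant end of the path. From 45.7 kcal/mol to 52.9 kcal/mol run the middle eight tenths of the card's barriers; the median of all is 51.5 kcal/mol. Tried on its own members, each left out in turn, the median of the others misses the calculated barrier by 2.3 kcal/mol on the mean; 79% of these estimates lie within two kcal/mol. For this reaction the estimate, the median of the other members, is 51.5 kcal/mol. Its calculated barrier is 50.5 kcal/mol. This barrier lies inside the span in which eight of ten of the card's barriers lie. The estimate missed by 1.0 kcal/mol, too high; that is smaller than the card's mean error of 2.3 kcal/mol. At the saddle point, C1-N5 measures 1.78 Å to 1.83 Å in eight of ten of the card's reactions, 1.81 Å by the card's estimate and 1.80 Å in the calculation; N3-N4 measures 2.13 Å to 2.26 Å in eight of ten of the card's reactions, 2.16 Å by the card's estimate and 2.15 Å in the calculation. The saddle point is late, judged by how far the bond changes have come.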